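The forecaster saw the two structures, the bonds that change, the level and the medium; it saw no number of the calculation. The step as drawn is `C[N+:5](=[CH2:7])[CH2-:8].C/[CH:4]=[CH:6]\OC(F)(F)F>>C[N:5]1[CH2:7][C@@H:4](C)[C@@H:6](OC(F)(F)F)[CH2:8]1`. The step drawn here, read from left to right, is a 1,3-dipolar cycloaddition of an azomethine ylide to an alkene. Partner A is `[CH2:7]=[N+:5]([CH2-:8])C`, which bears N5, C7 and C8, and partner B is `C/[CH:4]=[CH:6]\OC(F)(F)F`, which bears C4 and C6.

The drawing puts a positive charge on N5 and a negative charge on C8, and N5 also bears a methyl group. C7 and C8 are the two methylene ends of partner A. In partner B, C4 carries a methyl group and C6 carries the trifluoromethoxy group. Two bonds form, C7-C4 and C8-C6, and the product is a ring of five atoms: N5, C7, C4, C6 and C8. In the same step C4-C6 drops to a single bond, as does C7-N5.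

The forecaster reasoned that a dipole with no stabilising group on either end would be high-lying and very nucleophilic. Such a dipole should meet the alkene with a low barrier and a strongly exothermic reaction. The forecaster judged the alkene to be neither a strong acceptor nor a strong donor, and it reasoned that any difference between the two new bonds would come from the alkene. Bond formation at C4 should place negative character on C6, where the oxygen of the trifluoromethoxy group might help inductively. The forecaster expected C7-C4 to be the more advanced bond and C8-C6 to trail it moderately. A low barrier and a large release of energy should give an early transition state with both new bonds still long.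

The saddle point of this exo path, with the reacting atoms in a ring of five, has a single imaginary frequency of 248i cm-1. Now the energy of the climb. For all that comes, here the level is ωB97M-V/def2-TZVP//B3LYP-D3(BJ)/def2-SVP in the gas phase, energies are told in electronic energy and a barrier is measured from the complex of the two partners, save where something else is named. The calculation gives a barrier of 4.1 kcal/mol in electronic energy above the complex of the two partners at ωB97M-V/def2-TZVP//B3LYP-D3(BJ)/def2-SVP in the gas phase. The blind forecast of 9.5 kcal/mol for the barrier in electronic energy above the complex of the two partners at ωB97M-V/def2-TZVP//B3LYP-D3(BJ)/def2-SVP in the gas phase was 5.4 kcal/mol too high. Beyond the saddle point the path ends in the closed ring, with a reaction energy that comes to -67.2 kcal/mol in electronic energy between the minima at the two ends of the path at ωB97M-V/def2-TZVP//B3LYP-D3(BJ)/def2-SVP in the gas phase.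

The orbitals of the two partners come next. Partner A has the HOMO of partner A at -4.2 eV at B3LYP-D3(BJ)/def2-SVP, and partner B has the HOMO of partner B at -7.0 eV at B3LYP-D3(BJ)/def2-SVP. The gap from the HOMO of partner B to the LUMO of partner A at B3LYP-D3(BJ)/def2-SVP, 7.0 eV, is larger than the gap from the HOMO of partner A to the LUMO of partner B at B3LYP-D3(BJ)/def2-SVP, 4.3 eV. The cost of bending each partner into its saddle-point shape is the next question. The electronic distortion energy of partner B at B3LYP-D3(BJ)/def2-SVP in the gas phase, 5.7 kcal/mol, is larger than that of partner A, 4.4 kcal/mol. Set against that cost stands an electronic interaction energy of -13.2 kcal/mol between the two distorted partners at the transition state at B3LYP-D3(BJ)/def2-SVP in the gas phase.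

Then the geometry of the two new bonds. The optimised saddle point has C7-C4 measuring 2.49 Å at the transition state. The forecast of 2.25 Å for C7-C4 was 0.24 Å too short. At the other end of the alkene the structure shows C8-C6 measuring 2.51 Å. The forecast of 2.42 Å for C8-C6 was 0.09 Å too short, which counts as a hit. In the finished ring the two contacts are C7-C4 measuring 1.55 Å at the product end of the path and C8-C6 measuring 1.55 Å.

How far has the electronic change gone at the saddle point? The bond orders are of Wiberg's kind, in the IAO basis and the charges are IAO charges, at B3LYP-D3(BJ)/def2-SVP. Partner A has given up 0.14 e of charge at the transition state, and partner B has taken up 0.14 e of charge at the transition state. The bond order of C7-C4 at the transition state, 0.23, and that of C8-C6, 0.22, are about the same. The old frame of the two partners shows C7-N5 with a bond order of 1.33 at the transition state, C4-C6 with a bond order of 1.66 and N5-C8 with a bond order of 1.36. C7-C4 stands at 21% of its change in bond order, and C8-C6 stands at 20% of its change in bond order. On average the two forming bonds stand at 20% of their change in bond order. The blind forecast that the transition state would be early holds: the transition state is early.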